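`[cH:9]1[cH:1][n:8][n:7][cH:2][n:11]1.CC(=O)[C:5](C)=[CH2:4]>>CC(=O)[C@:5]1(C)[C@@H:2]2[N:7]=[N:8][C@@H:1]([CH:9]=[N:11]2)[CH2:4]1`

`[cH:9]1[cH:1][n:8][n:7][cH:2][n:11]1.CCO[C:5](C)=[CH2:4]>>CCO[C@:5]1(C)[C@@H:2]2[N:7]=[N:8][C@@H:1]([CH:9]=[N:11]2)[CH2:4]1`

The two reactions shown share their class: either one, taken from left to right as drawn, is a Diels-Alder reaction of an azine with an alkene or allene.

Common to the acetyl member and the ethoxy member is the azine `[cH:9]1[cH:1][n:8][n:7][cH:2][n:11]1`, a six-membered ring of the atoms C9, C1, N8, N7, C2 and N11, and an alkene whose double bond joins the methylene end C4 to C5, a carbon that also carries a methyl group. Each left-hand side holds these two separate molecules. Each right-hand side holds one molecule, in which the bridgehead atoms C1 and C2 are linked by three two-atom bridges: N8 and N7, C9 and N11, C4 and C5. The right-hand side has two bonds that the left-hand side lacks, C1-C4 and C2-C5. Between no pair of atoms is a bond gone. C4-C5 drops to a single bond. In the former ring, C1-N8, N7-C2, C9-C1 and C2-N11 each drop to a single bond, while N8-N7 and C9-N11 each rise to a double bond. The one group that is changed stands on C5: an acetyl group, attached through its carbonyl carbon, in the acetyl member, and an ethoxy group, attached through its oxygen, in the ethoxy member. On each side of both reactions it sits directly on C5, an atom whose bonds change; on the right-hand side, C5 is bonded to C2 and C4.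

Structures are not part of the comparison: reactants and products are those of B3LYP-D3(BJ)/def2-SVP, and so are the harmonic frequencies; reaction energies are ranked with their signs, the more negative being the lower, and not ranked at 1.0 kcal/mol or less apart; what is compared throughout is the reaction energy at B3LYP-D3(BJ)/def2-SVP in the gas phase; either member's reaction energy is a difference between the separate, relaxed molecules of the two sides: right-hand side less left-hand side; in the zero-point-corrected energy each molecule's electronic energy is raised by the zero-point energy of its harmonic vibrations.

The reaction energies in electronic energy are -12.2 kcal/mol (the acetyl member) and -8.5 kcal/mol (the ethoxy member): a difference of 3.7 kcal/mol, and the acetyl member lies lower.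

For the reaction energy in the zero-point-corrected energy the calculation returns -8.2 kcal/mol for the acetyl member and -4.8 kcal/mol for the ethoxy member; the two differ by 3.4 kcal/mol, with the acetyl member the lower.

The ethoxy member's reaction energy less the acetyl member's equals the energy of an exchange on paper, in which the ethoxy member's reaction runs forwards and the acetyl member's backwards.

The acetyl member's reaction energy shifts by +4.0 kcal/mol between electronic energy and the zero-point-corrected energy; the ethoxy member's shifts by +3.7 kcal/mol; the difference was +3.7 kcal/mol and becomes +3.4 kcal/mol: a change of 0.3 kcal/mol.

For this class the count runs over 319 pairs, which draw on 277 reactions: by size, reaction energies shift by 4.3 kcal/mol in the median and differences change by 0.3 kcal/mol; eight in ten differences change by no more than 0.6 kcal/mol; for the 233 pairs that can be ranked in electronic energy, the ranking in the zero-point-corrected energy is the same in 214, reversed in none and too close to call in 19; this pair is one of the pairs counted for the class.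

Given a further pair from this class, estimate the difference in the zero-point-corrected energy by the one in electronic energy; eight times out of ten the two lie within 0.6 kcal/mol; of the 233 ranked pairs the ranking survives in 214; single reaction energies are shifted at least twice as much, 4.3 kcal/mol against 0.3 kcal/mol in the median; whether the harmonic treatment is right in itself, these counts do not say.

The rule, applied to this pair, misses by 0.3 kcal/mol, within the 0.6 kcal/mol allowed; and the acetyl member keeps the lower reaction energy from electronic energy to the zero-point-corrected energy.

How often such an estimate holds was counted on some computed cases of the class; for further cases it may hold less often.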